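Look at what is drawn in `CO[C:3]1=[CH:8][C@@H:7](c2cccnc2)[C:4]1=O`. You have a four-membered ring of carbons. C3 carries the methoxy group and is double-bonded to C8. C4, next to C3, is the carbonyl carbon. C7 lies between C8 and C4, and it carries one hydrogen and a pyridine ring. So the carbon bearing the pyridine ring is bonded directly to the carbonyl carbon, and that is the ring bond that goes.

What has to change? C4-C7 breaks and the ring opens. C4-C3 rises to a double bond, which gives the ketene. C8-C7 rises to a double bond, and C3-C8 drops to a single bond. Written out, one path is `CO[C:3]1=[CH:8][C@@H:7](c2cccnc2)[C:4]1=O>>CO[C:3](/[CH:8]=[CH:7]/c1cccnc1)=[C:4]=O` and the other is `CO[C:3]1=[CH:8][C@H:7](c2cccnc2)[C:4]1=O>>CO[C:3](/[CH:8]=[CH:7]\c1cccnc1)=[C:4]=O`. The two reactants are drawn as mirror images, but either enantiomer can take either path. Both paths change the same four bonds. Where do they part, then? They part in the alkene they leave behind. The E-alkene path ends in `COC(=C=O)/C=C/c1cccnc1`, and the Z-alkene path ends in `COC(=C=O)/C=C\c1cccnc1`.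

What would you expect from the structures alone? The forecaster reasoned that the two paths would differ only in the sense of rotation at C7. It reasoned that this rotation would decide whether the pyridine ring ended up pointing away from the ketene or toward it. The forecaster thought that a ring turning inward would be pushed toward the growing carbonyl and C3. It argued that a ring turning outward would sweep into empty space. The forecaster expected that the E-alkene path would have the lower barrier and guessed a size for the gap.

Unless something else is named, an energy here is an electronic energy at ωB97M-V/def2-TZVP on geometries from B3LYP-D3(BJ)/def2-SVP in the gas phase, and a barrier is counted from the minimum at the reactant end of the path. The blind forecast that the E-alkene path would have the lower barrier holds: the barrier in electronic energy above the minimum at the reactant end of the path at ωB97M-V/def2-TZVP//B3LYP-D3(BJ)/def2-SVP in the gas phase on the Z-alkene path, 34.3 kcal/mol, is higher than that on the E-alkene path, 29.1 kcal/mol. As for the size of the gap, the blind forecast of 4.0 kcal/mol for the gap by which the E-alkene path would lie below the other, both barriers taken in electronic energy above the minimum at the reactant end of the path at ωB97M-V/def2-TZVP//B3LYP-D3(BJ)/def2-SVP in the gas phase, came out 1.2 kcal/mol too small, which counts as a hit.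

Set the two paths side by side in the calculation: the barrier in electronic energy above the minimum at the reactant end of the path at ωB97M-V/def2-TZVP//B3LYP-D3(BJ)/def2-SVP in the gas phase of the Z-alkene path lies 5.2 kcal/mol above that of the E-alkene path. The E-alkene path is favoured over the Z-alkene path, of the paths computed.

Now walk to the saddle points. How far apart are C4 and C7 on each path at that moment? C4-C7 at the E-alkene transition state, 2.22 Å, and that bond at the Z-alkene transition state, 2.23 Å, are about the same. If you ask how far the bonds have come there, keep in mind that bond orders are Wiberg bond orders in the IAO basis, at B3LYP-D3(BJ)/def2-SVP. Where along the path do these saddle points stand? The transition state is late in both paths.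

And what of the products at the end of each path? The reaction energy in electronic energy between the minima at the two ends of the path at ωB97M-V/def2-TZVP//B3LYP-D3(BJ)/def2-SVP in the gas phase on the E-alkene path, 10.7 kcal/mol, is lower than that on the Z-alkene path, 14.4 kcal/mol.

Now take the level of the geometries, and you can see for yourself how far the barriers hang on the method. The E-alkene path has a barrier of 23.5 kcal/mol in electronic energy above the minimum at the reactant end of the path at B3LYP-D3(BJ)/def2-SVP in the gas phase on the E-alkene path. The Z-alkene path comes to a barrier of 29.2 kcal/mol in electronic energy above the minimum at the reactant end of the path at B3LYP-D3(BJ)/def2-SVP in the gas phase on the Z-alkene path.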